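How far along its path does the saddle point of this step lie, and does that go with the other steps of its class?

Let us begin with the drawing and keep to what it shows: `CC(=O)c1ccc([SiH2:4][CH2:8]/[CH:9]=[CH:7]/C)cc1>>CC(=O)c1ccc([SiH2:4][C@@H:7](C)[CH:9]=[CH2:8])cc1`. On the left, in `C/[CH:7]=[CH:9]/[CH2:8][SiH2:4]c1ccc(C(C)=O)cc1`, the silicon atom Si4 bears two hydrogens and a benzene ring, and that ring carries an acetyl group at the position opposite Si4. Si4 is joined to C8, a methylene carbon. C8 is joined to C9, which bears one hydrogen, and C9 is joined by a double bond to C7. C7 bears one hydrogen and a methyl group, and the double bond is drawn trans. On the right, in `[CH2:8]=[CH:9][C@H:7](C)[SiH2:4]c1ccc(C(C)=O)cc1`, Si4 keeps its two hydrogens and its benzene ring, but its carbon partner is now C7, which still bears its methyl group and its hydrogen. C9 and C8 now form a vinyl group on C7, with C8 as a methylene end. C7 is a stereocentre in this drawing, with four different groups on it. The step drawn here, read from left to right, is a 1,3-silyl shift of an allylsilane.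

Now count what has to change between the two drawings. The Si4-C7 bond forms. The Si4-C8 bond breaks. C8-C9 rises to a double bond, and C9-C7 drops to a single bond. Read along the chain from C8 to C7, the bonds are single then double on the left, double then single on the right. The carbon on silicon thus changes from a methylene carbon with two hydrogens to a carbon bearing a methyl group, a hydrogen and a vinyl group. Silicon is bonded to one end of the chain in each drawing, and C9 stays in the middle with its one hydrogen. The acetyl group and the benzene ring take part in none of these changes as drawn. The two molecules are isomers: no atom enters or leaves, and those four bonds are the whole of the change.

How far a bond has come means the share that it has made of its change in Wiberg bond order between the path's two ends; energies are electronic, at B3LYP-D3(BJ)/def2-SVP, in the gas phase, counted from the minimum at the reactant end of the path. The barrier comes to 48.3 kcal/mol, the reaction energy to +3.3 kcal/mol. The saddle point in numbers: Si4-C7 2.29 Å (bond order 0.29) and Si4-C8 2.34 Å (bond order 0.27). At the saddle point the two forming and breaking bonds have come 52% of their way on the mean; its class, 45 steps computed alike, has a median of 52%, with eight of ten from 50% to 54%: this step lies inside that span. These steps split at their median reaction energy, +4.2 kcal/mol: the less uphill half has its saddle points at a median of 51%, the other half at 53%: in this class the bonds have come less far at the saddle points of the less uphill steps; this step is of the less uphill half. Taken class by class, 116 classes computed alike: the classes' saddle points lie at a median of 27% in the third with the most downhill median reaction energies (-107.7 kcal/mol to -31.9 kcal/mol), 40% in the middle third, 51% in the third at the uphill end (-6.0 kcal/mol to +37.8 kcal/mol); this step's class, at +4.2 kcal/mol, belongs to the last third; for related steps textbooks know this direction, the more downhill the earlier the saddle point, as the Hammond postulate. Of every 100 steps of this step's class 0 have the bond in Si4-C7's place further along at the saddle point, 100 the one in Si4-C8's place, and in 0 the two are level or no call can be made; in this step Si4-C8 is the further along. In this step's class the bonds have come within 2 points of the class's median in eight of ten or more of the steps: so much to allow for on a next step of the class; less far the less uphill that next step is.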